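Start from what sits on the reacting atoms in `CO[CH:6]=[C:8]=O.C1C[CH:5]=[CH:9]O1>>CO[C@@H:6]1[C:8](=O)[C@@H:9]2OCC[C@H:5]12`. As drawn, from left to right, this step is a [2+2] cycloaddition of a ketene with an alkene to a cyclobutanone. In the ketene, C6 carries a methoxy group and one hydrogen, and C8 is the central carbon, double-bonded to C6 and to its own oxygen. The alkene is the double bond C9-C5 of a five-membered ring that holds one oxygen. C9 is bonded to that ring oxygen and carries one hydrogen; C5 carries one hydrogen and is bonded to a ring methylene group. Two bonds form: C6-C5 and C8-C9. C6-C8 drops to a single bond, and C9-C5 drops to a single bond. The four-membered ring of the product runs C6, C8, C9, C5 and shares the C9-C5 edge with the five-membered ring. Its carbonyl carbon C8 has C6, with the methoxy group, on one side and C9, with the ring oxygen, on the other. The product is drawn with defined stereocentres at C6, C9 and C5. Every structure stays as optimised in the gas phase; a solvent model changes the energy alone; a barrier is counted from the separated molecules; the level is B3LYP-D3(BJ)/def2-SVP throughout, and the kind of energy is electronic. For this step the calculation gives a barrier of 9.8 kcal/mol in the gas phase and of 6.9 kcal/mol in a conductor-like polarizable continuum model of toluene; that makes a shift of -2.9 kcal/mol. Among the steps counted for the class, 79 in all, the median of the shifts is -1.7 kcal/mol, and -3.1 kcal/mol to -0.9 kcal/mol is the span of eight in ten; this step belongs to those counted and lies within that span. Should a further step of the class come up, to get the barrier in the conductor-like model of toluene, take 1.7 kcal/mol off the one in the gas phase; the margin on that is 1.4 kcal/mol, the farthest that the span runs from its median; the margin tells how well the one medium's barrier can stand in for the other's, nothing on the continuum model's accuracy; at 1.4 kcal/mol the margin is over half of the median's 1.7 kcal/mol: the rule says which way the barrier shifts rather than how far. This step's barrier by the rule is 9.8 kcal/mol less 1.7 kcal/mol, which is 8.1 kcal/mol; in the conductor-like model of toluene the calculation finds 6.9 kcal/mol, and that leaves 1.2 kcal/mol, inside the margin; had nothing been taken off, 2.9 kcal/mol would lie between the two.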